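Notes to self on the cycloaddition `Fc1ccc([C:6]#[N+:5][O-:4])cc1.C1[CH:2]=[CH:8]1>>Fc1ccc([C:6]2=[N:5][O:4][C@@H:8]3C[C@H:2]23)cc1`.

Start with what the drawing shows. In `Fc1ccc([C:6]#[N+:5][O-:4])cc1` the reacting carbon C6 hangs directly on a benzene ring that carries a fluorine at the para position. C6 is triply bonded to N5, which bears the formal positive charge, and N5 is singly bonded to O4, which bears the formal negative charge. The other molecule, `C1[CH:2]=[CH:8]1`, is a three-membered carbocycle. Its two alkene carbons, C2 and C8, each carry one hydrogen and are both tied to the same ring methylene.

Now the bookkeeping. C6-C2 forms and O4-C8 forms. The triple bond C6-N5 drops to a double bond, and C2-C8 drops to a single bond. The product `Fc1ccc([C:6]2=[N:5][O:4][C@@H:8]3C[C@H:2]23)cc1` has a new five-membered ring holding O4, N5, C6, C2 and C8, and the old three-membered ring stays fused to it along the edge between C2 and C8. At the saddle point the reacting atoms form a ring of five atoms.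

The saddle point and the minima on both sides were optimised at B3LYP-D3(BJ)/def2-SVP; each other level is a single point on those geometries. Open questions for these notes: how high is the barrier at the geometry's own level? What does each of the other levels give for the same step? By how much does each differ from the starting value?

Convention before any energy: energies are given in electronic energy at B3LYP-D3(BJ)/def2-SVP in the gas phase, unless something else is named, and a barrier is counted from the separated molecules.

At the geometry's own level the step has a 5.5 kcal/mol barrier in electronic energy above the separated molecules at B3LYP-D3(BJ)/def2-SVP in the gas phase. Keeping the name of the method and taking the triple-zeta basis, I get a 7.6 kcal/mol barrier in electronic energy above the separated molecules at B3LYP-D3(BJ)/def2-TZVP//B3LYP-D3(BJ)/def2-SVP in the gas phase. Next on my list stands a 7.3 kcal/mol barrier in electronic energy above the separated molecules at PBE0-D3(BJ)/def2-TZVP//B3LYP-D3(BJ)/def2-SVP in the gas phase. Then comes an 11.7 kcal/mol barrier in electronic energy above the separated molecules at M06-2X/def2-TZVP//B3LYP-D3(BJ)/def2-SVP in the gas phase. The fifth entry is a 9.9 kcal/mol barrier in electronic energy above the separated molecules at ωB97X-D/6-311+G(d,p)//B3LYP-D3(BJ)/def2-SVP in the gas phase.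

Reaction energies, same order of levels. The starting level yields a reaction energy in electronic energy between the separate, relaxed molecules of the two sides at B3LYP-D3(BJ)/def2-SVP in the gas phase that comes to -69.6 kcal/mol. The second level has a reaction energy in electronic energy between the separate, relaxed molecules of the two sides at B3LYP-D3(BJ)/def2-TZVP//B3LYP-D3(BJ)/def2-SVP in the gas phase that comes to -65.4 kcal/mol. The third has a reaction energy in electronic energy between the separate, relaxed molecules of the two sides at PBE0-D3(BJ)/def2-TZVP//B3LYP-D3(BJ)/def2-SVP in the gas phase that comes to -74.2 kcal/mol. The fourth has a reaction energy in electronic energy between the separate, relaxed molecules of the two sides at M06-2X/def2-TZVP//B3LYP-D3(BJ)/def2-SVP in the gas phase that comes to -71.3 kcal/mol. The fifth has a reaction energy in electronic energy between the separate, relaxed molecules of the two sides at ωB97X-D/6-311+G(d,p)//B3LYP-D3(BJ)/def2-SVP in the gas phase that comes to -72.9 kcal/mol.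

Now the shifts of the barrier against the geometry's own level, again in that order. Going from B3LYP-D3(BJ)/def2-SVP to B3LYP-D3(BJ)/def2-TZVP//B3LYP-D3(BJ)/def2-SVP, in electronic energy in the gas phase, raises the barrier, counted from the separated molecules, by 2.1 kcal/mol. Going from B3LYP-D3(BJ)/def2-SVP to PBE0-D3(BJ)/def2-TZVP//B3LYP-D3(BJ)/def2-SVP, in electronic energy in the gas phase, raises the barrier, counted from the separated molecules, by 1.9 kcal/mol. Going from B3LYP-D3(BJ)/def2-SVP to M06-2X/def2-TZVP//B3LYP-D3(BJ)/def2-SVP, in electronic energy in the gas phase, raises the barrier, counted from the separated molecules, by 6.3 kcal/mol. Going from B3LYP-D3(BJ)/def2-SVP to ωB97X-D/6-311+G(d,p)//B3LYP-D3(BJ)/def2-SVP, in electronic energy in the gas phase, raises the barrier, counted from the separated molecules, by 4.4 kcal/mol.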